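`C[N+:3](C)([CH2:7][CH3:9])[CH-:5][c:4]1ccc(Br)cc1`

Nitrogen N3 carries a formal positive charge and bears two methyl groups, an ethyl group and the carbon C5, which carries a formal negative charge, in the reaction `C[N+:3](C)([CH2:7][CH3:9])[CH-:5][c:4]1ccc(Br)cc1>>[CH2:9]=[CH2:7].C[N:3](C)[CH2:5][c:4]1ccc(Br)cc1`. The step drawn here, read from left to right, is an alpha',beta elimination of a free ammonium ylide over five centres, the ylide carbon taking the beta hydrogen, giving an alkene and a tertiary amine. The reactant is a single neutral molecule, with its two formal charges on the bonded atoms N3 and C5. Besides N3, C5 bears one hydrogen and the ring carbon C4, with a bromine atom para to C4 on the benzene ring. In the ethyl group, C7 is the methylene carbon bonded to N3, and C9 is the methyl carbon, which bears H9 and two other hydrogens. The hydrogen H9 is the atom that changes partners: H9-C9 breaks and H9-C5 forms. In the same step C7-N3 breaks, and C9-C7 rises to a double bond. Two molecules come out of the step. One is ethene, `[CH2:9]=[CH2:7]`, in which C7 and C9 each bear two hydrogens. The other is the amine `C[N:3](C)[CH2:5][c:4]1ccc(Br)cc1`, in which N3 and C5 carry no formal charge and C5 bears two hydrogens, the former H9 among them. In the steps of this class one molecule passes through the saddle point; either barrier is a height above the reactant at its lowest located minimum; energies, harmonic frequencies and geometries are from B3LYP-D3(BJ)/def2-SVP, the gas ideal, 1 atm, 298.15 K. To reach a free energy of activation the electronic barrier is corrected for zero-point energy, for thermal enthalpy and, through minus the temperature times its change, for entropy. This step has an electronic barrier of 9.2 kcal/mol; in free energy it stands at 6.0 kcal/mol: a correction of -3.2 kcal/mol. The class is counted over 35 steps: their median correction is -2.9 kcal/mol, and four in five of them fall between -4.2 kcal/mol and -1.5 kcal/mol; the step told here lies inside that range. With only the electronic barrier of a further step in hand: take off 2.9 kcal/mol, keep 1.4 kcal/mol as margin; at least four of five counted steps lay inside. What the median correction gives here, 6.3 kcal/mol, misses the computed 6.0 kcal/mol by 0.3 kcal/mol: inside the margin. This step's electronic barrier is better taken from ωB97M-V/def2-TZVP, which on the same geometries gives 19.0 kcal/mol.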